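I start with what the forecaster had in front of it. It could see the structures, the bonds that change, the level and the medium. It could see no number of the calculation, neither an energy nor a length. I take the same view and look at the drawing: `CC[C@@H:2](Cc1ccccc1)[C:9](=O)[CH:7]=[N+:4]=[N-:8]>>CC[C@@H:2](Cc1ccccc1)[CH:7]=[C:9]=O.[N:4]#[N:8]`.

As drawn, from left to right, this step is a Wolff rearrangement.

I read the left side. C9 carries the oxygen and stands between C2 and C7. C7 carries one hydrogen and the chain of two nitrogens, N4 and then N8. N4 bears the formal plus charge and N8 the formal minus charge. C2 is the stereocentre, and it bears an ethyl group and a benzyl group. Now the right side. C2 sits on C7, C9 keeps its oxygen, and N4 and N8 have left as a molecule of their own. I count the changes. C2-C7 forms. C2-C9 breaks. C7-N4 breaks. C9-C7 gains double-bond character. N4-N8 goes from a double to a triple bond.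

Now the forecaster's reasoning. The forecaster pictured C7 losing dinitrogen while C2 migrated to it. It reasoned that the bond from C7 to N4 would resist breaking because it would have considerable double-bond character. It thought that C2 would have to detach partly from C9 before the new bond was worth much. The forecaster argued that a branched carbon should migrate more readily than a methyl group. It reasoned that the bond from C2 to C9 would donate easily into the vacancy developing at C7. The forecaster concluded that the barrier would come out a little below that of a simple methyl case. At the transition state the forecaster pictured C7-N4 stretched out from its starting length. It pictured C2-C7 closed in from a nonbonded separation and still short of a full bond. Both changes would stand in mid-course, and that would make the transition state central.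

I turn to the calculation now and take the height of the step. Energies are given in free energy (low modes after Grimme, 1 M) at ωB97M-V/def2-TZVP//B3LYP-D3(BJ)/def2-SVP in the gas phase, unless something else is named, and a barrier is counted from the minimum at the reactant end of the path. The calculation locates a transition state with a single imaginary frequency of 336i cm-1. The path runs in one stage. The climb comes out as a barrier of 35.1 kcal/mol in free energy (low modes after Grimme, 1 M) above the minimum at the reactant end of the path at ωB97M-V/def2-TZVP//B3LYP-D3(BJ)/def2-SVP in the gas phase. The blind forecast of 27.0 kcal/mol for the barrier in free energy (low modes after Grimme, 1 M) above the minimum at the reactant end of the path at ωB97M-V/def2-TZVP//B3LYP-D3(BJ)/def2-SVP in the gas phase came out 8.1 kcal/mol too low. The other end of the path comes next, with a reaction energy of -39.8 kcal/mol in free energy (low modes after Grimme, 1 M) between the minima at the two ends of the path at ωB97M-V/def2-TZVP//B3LYP-D3(BJ)/def2-SVP in the gas phase.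

I go through the geometry bond by bond. The new bond ends with C2-C7 at 1.52 Å at the product end of the path. The optimised structure of the saddle region has C2-C7 at 2.29 Å at the transition state. The forecast of 2.10 Å for C2-C7 came out 0.19 Å too short.

Now the bond to the leaving nitrogen. It starts with C7-N4 at 1.31 Å at the reactant end of the path. The calculation then has C7-N4 at 2.16 Å at the transition state. The forecast of 1.95 Å for C7-N4 came out 0.21 Å too short.

That leaves the bond that C2 gives up. Here I have C2-C9 at 1.53 Å at the reactant end of the path and C2-C9 at 1.67 Å at the transition state. C2-C7 at the transition state, 2.29 Å, is longer than C2-C9, 1.67 Å.

Distances are settled. Next I want to know how the bonding is shared out at the saddle point. Bond orders are Wiberg bond orders in the IAO basis and charges are IAO charges, at B3LYP-D3(BJ)/def2-SVP. The three bonds in play carry a bond order of 0.19 for C2-C7 at the transition state, a bond order of 0.71 for C2-C9 and a bond order of 0.22 for C7-N4. Beside them stand a bond order of 1.44 for C9-C7 and a bond order of 2.91 for N4-N8.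

I check the nitrogen that departs. N4 carries a charge of 0.26 e on N4 at the reactant end of the path and then a charge of 0.02 e on N4 at the transition state.

How far has each bond come? On the new bond, C2-C7 stands at 19% of its change in bond order. The carbonyl side gives a second figure: C2-C9 stands at 26% of its change in bond order. And at the nitrogen end, C7-N4 stands at 84% of its change in bond order. The forecaster had put both C2-C7 and C7-N4 in mid-course, but C2-C7 falls short of that and C7-N4 is past it. At the transition state, C2-C7 is less advanced than C7-N4. At the transition state, C7-N4 is further along than C2-C9. On average the three forming and breaking bonds stand at 43% of their change in bond order at the transition state. The transition state also carries a synchronicity of 0.52 at the transition state. The blind forecast that the transition state would be central holds: the saddle point is central.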